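`O[CH:4]=[O:3].C/[CH:9]=[C:6](/C)N`

Notes to self on the four-ring closure. Bonds to keep straight: C9-C4 forms and C6-O3 forms. Besides these, C6-C9 drops to a single bond and C4-O3 drops to a single bond. Nothing is cut outright.

The two partners are `O[CH:4]=[O:3]` and `C/[CH:9]=[C:6](/C)N`. In the acid, C4 is the carbonyl carbon: it carries a hydrogen, a hydroxyl group and the doubly bonded O3. In the other partner, C9 is the alkene carbon with one methyl group and one hydrogen. C6 is the alkene carbon with a methyl group and the amino group. The product is `C[C@H:9]1[C@@H:4](O)[O:3][C@@:6]1(C)N`, a ring of four atoms, three carbons and one oxygen, running C9, C4, O3, C6. The hydroxyl group stays on C4, and the amino group and a methyl group stay on C6. The whole reaction with labels: `O[CH:4]=[O:3].C/[CH:9]=[C:6](/C)N>>C[C@H:9]1[C@@H:4](O)[O:3][C@@:6]1(C)N`. The reacting atoms also make a ring of four at the transition state.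

Questions I want answered while walking the path. Do the carbon-carbon bond and the carbon-oxygen bond close side by side, or one after the other? Where along the path is the transition state? How high is the top?

Conventions, so I do not mix things up when I reread this: bond orders are Wiberg bond orders in the IAO basis. And for energies: barriers are counted from the complex of the two partners; unless something else is named they are given in electronic energy, in the gas phase, at B3LYP-D3(BJ)/def2-SVP.

Start near the reactant end of the stretch and look at the two gaps that have to close, carbon to carbon and carbon to oxygen. In the calculation, 26% into the stretch of the path in which the bonds change, the electronic energy at B3LYP-D3(BJ)/def2-SVP in the gas phase stands at 28.6 kcal/mol above the complex of the two partners; C9-C4 is 2.00 Å long (bond order 0.32), C6-O3 is 2.51 Å long (0.05).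

Next thing to find is the top of the profile. According to the computed path, the transition state comes at 50% of the stretch of the path in which the bonds change. The height there comes out as a barrier of 40.4 kcal/mol in electronic energy above the complex of the two partners at B3LYP-D3(BJ)/def2-SVP in the gas phase. A single point on the same geometry with the second functional gives a barrier of 38.1 kcal/mol in electronic energy above the complex of the two partners at ωB97M-V/def2-TZVP//B3LYP-D3(BJ)/def2-SVP in the gas phase.

Now the product end. What to check there is how each of the two ring bonds stands against an ordinary single bond, and what energy is still left above the starting complex. On the optimised path, 96% into the stretch of the path in which the bonds change, the electronic energy at B3LYP-D3(BJ)/def2-SVP in the gas phase stands at 17.9 kcal/mol above the complex of the two partners; C9-C4 is 1.54 Å long (bond order 0.95), C6-O3 is 1.65 Å long (0.75).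

That leaves the question of sequence for the two new bonds. Tracking the bond orders from one end to the other, along the path C6-O3 lags behind C9-C4.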